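For `Fc1ccccc1[C:2]#[N+:9][S-:6].C[C:3](C)=[CH2:5]>>C[C:3]1(C)[C:2](c2ccccc2F)=[N:9][S:6][CH2:5]1`, the bonds to make are C2-C3 and S6-C5, and nothing is drawn as breaking outright. The step drawn here, read from left to right, is a 1,3-dipolar cycloaddition of a nitrile sulfide to an alkene. Note to self, read the drawing atom by atom. One molecule is the nitrile sulfide, a chain of C2, N9 and S6, with a triple bond between C2 and N9, a formal plus charge on N9 and a formal minus charge on S6. C2 carries a phenyl ring, and fluorine stands on the ring carbon next to the one bonded to C2. The other molecule is the alkene, four carbons in all: C3 carries two methyl groups and is double-bonded to C5, a methylene end with two hydrogens. In the product, C3-C5 drops to a single bond and C2-N9 is drawn double, with both formal charges gone. S6 now has two neighbours, N9 and C5. C3 has four carbon neighbours and no hydrogen. The new ring has five atoms: C2, N9, S6, C5 and C3. Nothing was optimised in a solvent model: the gas-phase geometries are kept, and the energy in such a model is computed on them as they are; all barriers rest on electronic energies from B3LYP-D3(BJ)/def2-SVP; barriers are heights above the separated molecules. This step's barrier stands at 9.0 kcal/mol in the gas phase and at 11.2 kcal/mol in a conductor-like polarizable continuum model of acetonitrile; the shift with the change of medium is +2.2 kcal/mol. With 570 steps of this class counted, the median shift of the barrier is +2.6 kcal/mol; eight of ten lie between +1.7 kcal/mol and +4.4 kcal/mol; this step belongs to those counted and lies within that span. As for a further step of this class, its barrier in the gas phase plus 2.6 kcal/mol stands for the one in the conductor-like model of acetonitrile; the margin that goes with the estimate is 1.8 kcal/mol (so far does the span reach from its median); the margin is on the shift alone, not on how true the continuum model is; with 1.8 kcal/mol of margin on 2.6 kcal/mol, eight cases of ten share the sign of the shift, while its size runs from +1.7 kcal/mol to +4.4 kcal/mol. Taking this step as the case, 9.0 kcal/mol plus 2.6 kcal/mol is 11.6 kcal/mol; the barrier computed in the conductor-like model of acetonitrile is 11.2 kcal/mol; the gap, 0.4 kcal/mol, lies inside the margin; had nothing been added, 2.2 kcal/mol would lie between the two.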